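`COC(=O)c1ccc(/[CH:5]=[CH:7]\[CH2:4][N:3]=[N+:6]=[N-:8])cc1>>COC(=O)c1ccc([C@H:5]([CH:7]=[CH2:4])[N:8]=[N+:6]=[N-:3])cc1`

`CC(C)(C)/[CH:5]=[CH:7]\[CH2:4][N:3]=[N+:6]=[N-:8]>>CC(C)(C)[C@H:5]([CH:7]=[CH2:4])[N:8]=[N+:6]=[N-:3]`

Taken from left to right as drawn, each of the two reactions is a [3,3]-sigmatropic shift of an allylic azide (Winstein rearrangement).

Same in the 4-(methoxycarbonyl)phenyl member and the tert-butyl member: the allyl unit C5, C7, C4 and the azide group N3, N6, N8, so the bond changes get told once for both. Left-hand side: a cis double bond joins C5 and C7, C4 is a methylene carbon, and the azide stands on C4 through N3, with N8 as its terminal nitrogen. Right-hand side: the azide stands on C5 through N8, N3 is the terminal nitrogen, and C4 is the methylene end of a vinyl group. C5 is a stereocentre here, drawn as one enantiomer.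

Bond by bond, N8-C5 forms and N3-C4 breaks. C4-C7 rises to a double bond, and C7-C5 drops to a single bond.

The one group changed is the substituent on C5. In the 4-(methoxycarbonyl)phenyl member it is a benzene ring bonded to C5 through one ring carbon, with the methoxycarbonyl group para to that carbon, so the ester stands further off from the changing bonds. In the tert-butyl member, a quaternary carbon with three methyl groups is bonded to C5. On each side the group sits right on C5, an atom whose bonds change: an alkene carbon on the left, the azide-bearing carbon on the right.

Lower means more negative or less positive, and a lower member is named only where the two differ by more than 1.0 kcal/mol; at neither level is a structure relaxed again: reactants and products stand as optimised at B3LYP-D3(BJ)/def2-SVP; one definition serves both members: right-hand side less left-hand side, taken between the reactant and the product, each at its lowest located minimum; what is compared throughout is the electronic reaction energy in the gas phase.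

At B3LYP/def2-SVP the reaction energy of the 4-(methoxycarbonyl)phenyl member is 4.5 kcal/mol and that of the tert-butyl member -2.6 kcal/mol; the two differ by 7.1 kcal/mol, with the tert-butyl member the lower.

The 4-(methoxycarbonyl)phenyl member's reaction energy at B3LYP-D3(BJ)/def2-SVP amounts to 3.1 kcal/mol, the tert-butyl member's to -3.2 kcal/mol: the tert-butyl member is lower in reaction energy by 6.3 kcal/mol.

On paper, the tert-butyl member's reaction forwards and the 4-(methoxycarbonyl)phenyl member's backwards add up to an exchange, whose energy is the tert-butyl member's reaction energy less the 4-(methoxycarbonyl)phenyl member's.

The 4-(methoxycarbonyl)phenyl member's reaction energy shifts by -1.4 kcal/mol between B3LYP/def2-SVP and B3LYP-D3(BJ)/def2-SVP; the tert-butyl member's shifts by -0.6 kcal/mol; with its sign, the difference is -7.1 kcal/mol before and -6.3 kcal/mol after the change, 0.8 kcal/mol apart.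

For 107 counted pairs from 83 reactions of the class, one reaction energy shifts by 0.6 kcal/mol and a pair's difference by 0.4 kcal/mol (median sizes); in eight pairs out of ten the difference changes by 0.9 kcal/mol at most; for the 82 pairs that can be ranked at B3LYP/def2-SVP, the ranking at B3LYP-D3(BJ)/def2-SVP is the same in 78, reversed in 1 and too close to call in 3; this pair is one of the pairs counted for the class.

For one more pair from the class, no correction is applied: the difference at B3LYP/def2-SVP is taken over at B3LYP-D3(BJ)/def2-SVP, and eight times out of ten that misses by 0.9 kcal/mol or less; the ranking is kept in 78 of 82 ranked pairs; one reaction energy alone shifts by 0.6 kcal/mol in the median, more than the 0.4 kcal/mol of a difference but short of double; the accuracy of either level is not what these counts test.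

Carried over unchanged, this pair's difference would be off by 0.8 kcal/mol, within the 0.9 kcal/mol allowed; at B3LYP/def2-SVP as at B3LYP-D3(BJ)/def2-SVP, the lower reaction energy belongs to the tert-butyl member.

How often such an estimate holds was counted on some computed cases of the class; for further cases it may hold less often.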